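What could the forecaster see, and what stayed out of its view? The forecaster had the structures and the list of bonds that change, and it had no number from the calculation. The reaction as drawn is `C[S@@:6](=[O:5])[CH2:3][CH2:8]c1ccccc1F>>C[S:6][OH:5].Fc1ccccc1[CH:8]=[CH2:3]`. As drawn, from left to right, this step is a sulfoxide syn elimination. Reading the drawing atom by atom, S6 carries a methyl group and O5, and it is bonded to C3. C3 is a methylene group joined to C8, and C8 bears H8 and a benzene ring with a fluorine beside the point of attachment. H8-O5 forms, H8-C8 breaks and C3-S6 breaks, and C8-C3 rises to a double bond while S6-O5 drops to a single bond. Two molecules leave: `CSO` and `C=Cc1ccccc1F`.

What has to be known about this step? Three things: how high the barrier stands, how long the changing bonds are at the transition state, and what kind of transition state it is. The forecaster reasoned that the ring on C8 would stabilise the new double bond between C3 and C8. It thought the methyl group on S6 would offer no extra stabilisation. The barrier should lie somewhat below that of a plain dialkyl sulfoxide. The forecaster pictured H8-O5 well on its way to forming at the transition state. It expected C3-S6 to be stretched past its normal value. The forecaster concluded that the transition state would be central, since the alkene would be substantially developed while S6 would still be attached.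

Is there a genuine saddle point to speak of? The calculation locates one, with a single imaginary frequency of 1230i cm-1. What does that motion stretch? H8-O5 makes up 50% of the stretching of the three forming and breaking bonds in the imaginary mode, and H8-C8 makes up 49% of the stretching of the three forming and breaking bonds in the imaginary mode. C3-S6 makes up 0% of the stretching of the three forming and breaking bonds in the imaginary mode.

How high is the climb? Before any energy the terms need fixing: unless something else is named, an energy here is a free energy (low modes after Grimme, 1 M) at ωB97M-V/def2-TZVP on geometries from B3LYP-D3(BJ)/def2-SVP in the gas phase, and a barrier is counted from the reactant at its lowest located minimum. The calculation gives a barrier of 30.7 kcal/mol in free energy (low modes after Grimme, 1 M) above the reactant at its lowest located minimum at ωB97M-V/def2-TZVP//B3LYP-D3(BJ)/def2-SVP in the gas phase. The blind forecast of 28.0 kcal/mol for the barrier in free energy (low modes after Grimme, 1 M) above the reactant at its lowest located minimum at ωB97M-V/def2-TZVP//B3LYP-D3(BJ)/def2-SVP in the gas phase was 2.7 kcal/mol too low. The step itself comes with a 4.7 kcal/mol reaction energy in free energy (low modes after Grimme, 1 M) between the separate, relaxed molecules of the two sides at ωB97M-V/def2-TZVP//B3LYP-D3(BJ)/def2-SVP in the gas phase.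

Now the lengths, and what is a length worth without its reference point? For the bond to oxygen, the calculation sets an H8-O5 distance of 0.97 Å at the product end of the path beside an H8-O5 distance of 1.27 Å at the transition state. The forecast of 1.30 Å for H8-O5 was 0.03 Å too long, which counts as a hit. The carbon side of the hydrogen pairs an H8-C8 distance of 1.10 Å at the reactant end of the path with an H8-C8 distance of 1.36 Å at the transition state. For the bond to sulfur, the optimised structures have a C3-S6 distance of 1.86 Å at the reactant end of the path and a C3-S6 distance of 2.32 Å at the transition state. The forecast of 2.25 Å for C3-S6 was 0.07 Å too short, which counts as a hit. The four atoms of the breaking bonds define an angle H8-C8-C3-S6 of 4° at the transition state.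

Lengths leave one question open: how far has each bond come? A measure is needed for that: the bond orders are of Wiberg's kind, in the IAO basis and the charges are IAO charges, at B3LYP-D3(BJ)/def2-SVP. The changing bonds stand at a bond order of 0.43 for H8-O5 at the transition state, a bond order of 0.44 for H8-C8 and a bond order of 0.48 for C3-S6. Between the two carbons there is a bond order of 1.32 for C8-C3.

What happens to the charge on the two atoms of the sulfinyl group? S6 carries a charge of 1.03 e on S6 at the reactant end of the path and a charge of 0.68 e on S6 at the transition state. O5 pairs a charge of -0.88 e on O5 at the reactant end of the path with a charge of -0.69 e on O5 at the transition state.

Where, then, does the transition state stand on the way from one side to the other? H8-O5 has made 50% of its change in bond order, while H8-C8 has made 53% of its change in bond order. C3-S6 has made 45% of its change in bond order. H8-C8 and H8-O5 are about equally far along at the transition state. On average the three forming and breaking bonds stand at 49% of their change in bond order at the transition state. The calculation adds a synchronicity of 0.95 at the transition state, and the path runs in one stage. The blind forecast that the transition state would be central holds: the saddle point is central.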